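Note to self on this step: `C[C:6](C)=[C:7](N)[C:1](=[O:9])[NH:2]C>>C[C:6](C)([C:7](N)=[C:1]=[O:9])[NH:2]C`.

The forecaster thought of it as a shift of the amide nitrogen N2 from C1 over to C6, passing across C7.

What the drawing gives: on the left, C1 carries O9 and N2 and is joined to C7. C7 carries the amino group and has its double bond to C6, and C6 carries two methyl groups. N2 bears one methyl group and one hydrogen. On the right, N2 sits on C6, and C1 has double bonds to both C7 and O9. So N2-C1 breaks, N2-C6 forms, C7-C6 drops to a single bond and C1-C7 rises to a double bond.

The forecaster reasoned that the carbonyl would turn into a ketene. It thought that the step should be strongly uphill, since a stabilised amide and a conjugated alkene would be traded for a ketene on a fully substituted carbon. The forecaster assumed a four-centre migration with no symmetry-allowed concerted route. It pictured a four-membered ring of N2, C1, C7 and C6 at the transition state, and it expected both partial bonds to nitrogen to be long and weak. The forecaster judged that the two methyl groups on C6 would add to the cost of bringing the nitrogen in. It guessed a barrier in the range of forbidden thermal shifts of heteroatoms.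

The forecaster reasoned that a product lying well above the reactant should give a transition state that looks like the product. It expected N2-C1 to be substantially broken and N2-C6 to be fairly advanced. It guessed that the two distances would lie close to each other, with N2-C1 slightly shorter than N2-C6. The forecaster concluded that the transition state would be late.

Now the calculation, energies to begin with. Energies are given in electronic energy at M06-2X/def2-TZVP//B3LYP-D3(BJ)/def2-SVP in the gas phase, unless something else is named, and a barrier is counted from the minimum at the reactant end of the path.

How high is the climb? With the saddle point and the minima on both sides kept as optimised at B3LYP-D3(BJ)/def2-SVP, the barrier in electronic energy above the minimum at the reactant end of the path in the gas phase comes to 57.2 kcal/mol at B3LYP-D3(BJ)/def2-SVP, 57.4 kcal/mol at ωB97M-V/def2-TZVP and 59.3 kcal/mol at M06-2X/def2-TZVP. The blind forecast of 58.0 kcal/mol for the barrier in electronic energy above the minimum at the reactant end of the path at M06-2X/def2-TZVP//B3LYP-D3(BJ)/def2-SVP in the gas phase lies 1.3 kcal/mol under the calculated value and counts as a hit. Next comes a reaction energy of 30.0 kcal/mol in electronic energy between the minima at the two ends of the path at M06-2X/def2-TZVP//B3LYP-D3(BJ)/def2-SVP in the gas phase.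

On to the geometry. The vibrational analysis gives a single imaginary frequency of 502i cm-1, and the path has a single stage. Of the stretching of the two forming and breaking bonds in the imaginary mode, N2-C6 makes up 94%.

The bond that forms comes out of the optimised structures with an N2-C6 distance of 1.47 Å at the product end of the path and an N2-C6 distance of 1.97 Å at the transition state. On this distance, the forecast of 2.05 Å for N2-C6 is 0.08 Å longer than the calculated value and counts as a hit.

The bond that breaks has an N2-C1 distance of 1.37 Å at the reactant end of the path and an N2-C1 distance of 1.54 Å at the transition state. The forecast of 1.95 Å for N2-C1 is 0.41 Å longer than the calculated value. Side by side, N2-C6 at the transition state, 1.97 Å, is longer than N2-C1, 1.54 Å. The two distances lie further apart than the forecaster guessed.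

Bond orders and charges next. By bond order is meant the Wiberg bond order in the IAO basis, by charge the IAO charge, at B3LYP-D3(BJ)/def2-SVP.

The two bonds to nitrogen stand at an N2-C6 bond order of 0.49 at the transition state and an N2-C1 bond order of 0.83. For the carbon framework and the oxygen, the calculation has a C7-C6 bond order of 1.16, a C1-C7 bond order of 1.34 and a C1-O9 bond order of 1.63.

Charges, atom by atom. The alkene end has -0.05 e on C6 at the reactant end of the path and 0.19 e on C6 at the transition state. The carbonyl carbon has 0.41 e on C1 at the reactant end of the path and 0.32 e on C1 at the transition state. The migrating nitrogen has -0.32 e on N2 at the reactant end of the path and -0.27 e on N2 at the transition state.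

How far have the two bonds come? N2-C6 has made 50% of its change in bond order, while N2-C1 has made 34% of its change in bond order. The two forming and breaking bonds have made 42% of their change in bond order on average. The calculation also gives a synchronicity of 0.80 at the transition state. At the transition state, N2-C6 is further along than N2-C1. On position along the path, the blind forecast that the transition state would be late does not hold: the transition state is central.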